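`N#CC[N:1]=[N+:5]=[N-:6].CO/[CH:8]=[CH:7]\C`

How far along its path does the saddle point of this step lie, and how does that compare with the rest of its class?

Take the ring of reacting atoms at the saddle point, the five atoms N1, N5, N6, C7 and C8, and find them in the reaction as drawn: `N#CC[N:1]=[N+:5]=[N-:6].CO/[CH:8]=[CH:7]\C>>CO[C@H:8]1[N:1](CC#N)[N:5]=[N:6][C@H:7]1C`.

As drawn, from left to right, this step is a 1,3-dipolar cycloaddition of an azide to an alkene.

Three of those atoms belong to the azide `N#CC[N:1]=[N+:5]=[N-:6]`. They stand in a chain: N1 carries the substituent, N5 in the middle has a formal positive charge, and N6 at the end has a formal negative charge. The other two belong to the alkene `C/[CH:7]=[CH:8]\OC`, where a double bond joins C7 and C8.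

Now look at what stands on those atoms. N1 is bonded to a methylene carbon, and that carbon carries the cyano group, which places the cyano group next to the carbon on the azide's end, with no direct bond to the chain. N5 and N6 carry no substituent. C8 carries a methoxy group and a hydrogen, so an oxygen sits directly on a reacting carbon. C7 carries a methyl group and a hydrogen. The two ends of the alkene differ, then: oxygen on one, carbon on the other.

Next come the bonds. N1-C8 forms, joining the substituted nitrogen of the azide to the carbon with the methoxy group. N6-C7 forms, joining the end nitrogen to the carbon with the methyl group. Those are the two new bonds, and no bond breaks outright as drawn. N1-N5 drops to a single bond. C8-C7 drops to a single bond.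

Walk around the product `CO[C@@H:8]1[C@H:7](C)[N:6]=[N:5][N:1]1CC#N` to see the result. From N1 the path goes to N5, on to N6, then to C7 and C8, and back to N1, so a ring closes. N1 now has three neighbours: the methylene carbon, N5 and C8. N5 and N6 carry no formal charge in the product. C7 and C8 are both stereocentres, each drawn with a defined configuration. The cyano, methoxy and methyl groups stay on the atoms that carried them in the reactants.

At B3LYP-D3(BJ)/def2-SVP in the gas phase: electronic energies, counted from the complex of the two partners; a bond's progress is the share made of its change in Wiberg bond order between the path's two ends. 17.4 kcal/mol up to the saddle point, -25.1 kcal/mol from end to end of the path. The saddle point has N1-C8 at 2.36 Å (bond order 0.21) and N6-C7 at 1.97 Å (bond order 0.46). 34%: so far, on the mean, the two forming bonds have come at the saddle point; over 434 steps of the class, computed alike, the median is 35%, and the middle eight tenths run from 26% to 39%: this step lies inside that span. Cut in two at their median reaction energy, -21.0 kcal/mol, these steps part so: the more downhill half has its saddle points at a median of 34%, the other half at 37%: in this class the bonds have come less far at the saddle points of the more downhill steps; this step is of the more downhill half. Its class beside two others computed alike, in the order of their median reaction energies; each gives that median and the median of how far the bonds have come at the saddle points: 145 steps of the kind a 1,3-dipolar cycloaddition of an azide to an alkyne: -66.6 kcal/mol, 22%; this step's own class, 434 steps: -21.0 kcal/mol, 35%; 49 steps of the kind a loss of carbon monoxide from a pyrrole-2,3-dione to an imidoylketene: +39.7 kcal/mol, 75%. A next step of this step's class has 9 points to allow for around the class's median: eight of ten or more of its steps keep within that; less far the more downhill that next step is. At the more reliable ωB97M-V/def2-TZVP the median reaction energy for the loss of carbon monoxide from a pyrrole-2,3-dione to an imidoylketene would be about +31 kcal/mol in place of +39.7 kcal/mol.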